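The drawn reaction is `C[C@@](CNC(c1ccc(cc1)-[c:1]1[n:9][n:10][c:11](C)[n:3][n:2]1)=O)(CCCCCC)O.[CH:6]1=[CH:4]CC1>>[N:10]1=[N:9][C@:1]2([C@@H:4]3CC[C@@H:6]3[C@@:11]1([N:3]=[N:2]2)C)c1ccc(C(NC[C@@](O)(CCCCCC)C)=O)cc1`. The substrate holds a six-membered ring of four nitrogens and two carbons. In that ring C1 carries an aryl ring and C11 carries a methyl group, with N2-N3 and N10-N9 joining them. The aryl ring bears, para to C1, an amide whose side chain holds a hydroxy group. The cyclobutene is a four-membered ring. Its double bond joins C4 and C6. In the product C1 is bonded to C4 and C11 is bonded to C6, and C4-C6 has dropped to a single bond. Both nitrogen pairs remain in the product, drawn as double bonds.

This is a cycloaddition of an alkene to a tetrazine, as far as the bicycle that still holds nitrogen.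

What has to be known about this step? How high is the barrier, and how far apart are the carbons of each new bond at the saddle point?

The forecaster was shown the structures, the bonds that change, the method and what was asked, but no number. The forecaster reasoned that the low-lying empty orbital of the tetrazine ring would drive the reaction, with large lobes on C1 and C11. It expected the aryl group to withdraw mildly and the methyl group to donate slightly. It judged the cyclobutene more reactive than a plain alkene. Distorting the tetrazine ring should cost energy. From these gains and costs the forecaster inferred a value for the barrier. Both new bonds should be partly formed at one saddle point. The forecaster reasoned that attack of C6 on C11 would push electron density into the ring. That density could reach C1, where the aryl ring with its para amide could delocalise it. Attack at C1 should cost conjugation with the aryl ring, and the forecaster concluded that C1-C4 would be the longer bond.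

Now for the height of the barrier. Both energies and geometries are those of the neural network potential OrbMol v2. The potential imitates ωB97M-V/def2-TZVPD. Energies and geometries both include a correction from a small network trained on similar steps at the potential's target DFT level. Counting starts at the separated molecules, in gas-phase electronic energy. The calculation returns an activation barrier of 8.6 kcal/mol. The blind guess of 11.0 kcal/mol for the barrier turned out 2.4 kcal/mol too high. A single initial conformer stands behind the barrier.

What separates the two sides in energy? Here this step shows a -29.7 kcal/mol reaction energy between the separated, relaxed molecules of both sides.

Next, what has to be known about the bonds themselves? Wiberg bond orders and charges come from GFN2-xTB. The two forming bonds show a bond order of 0.27 for C1-C4 in the transition state and a bond order of 0.31 for C11-C6. The alkene bond stands at a bond order of 1.52 for C4-C6. Around C1 the ring has a bond order of 1.24 for C1-N2 and a bond order of 1.23 for C1-N9. Around C11 it has a bond order of 1.23 for N3-C11 and a bond order of 1.23 for C11-N10. The two nitrogen pairs show a bond order of 1.54 for N2-N3 and a bond order of 1.54 for N10-N9.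

Which way has charge moved between the partners? The substrate has taken up electron density at the transition state, and the cyclobutene has given up electron density at the transition state.

The remaining question is one of distance. Here the calculation finds C1-C4 measuring 1.55 Å in the path's last minimum beside C1-C4 of length 2.18 Å at the transition state. The guess of 2.29 Å for C1-C4 turned out 0.11 Å too long. The other new bond has a C11-C6 separation of 1.54 Å in the path's last minimum beside C11-C6 at 2.12 Å at the saddle point. The guess of 2.20 Å for C11-C6 came out 0.08 Å too long.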